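`C[C:8](=O)[O:1]/[C:9](C)=[CH:5]\[C:2](c1ccoc1)=[O:6]>>C[C:8](=O)[O:6]/[C:2](c1ccoc1)=[CH:5]\[C:9](C)=[O:1]`

`C[C:8](=O)[O:1]/[C:9](C)=[CH:5]\[C:2](C1OCCO1)=[O:6]>>C[C:8](=O)[O:6]/[C:2](C1OCCO1)=[CH:5]\[C:9](C)=[O:1]`

The pair shown is made of two reactions of a single class: from left to right as drawn, a 1,5-shift of an acyl group between the two oxygens of an enol ester of a 1,3-dicarbonyl compound each time.

The single change between the two structures is the group on C2: in the 3-furyl member it is a five-membered ring with one oxygen and two double bonds, and in the 1,3-dioxolan-2-yl member a five-membered ring with two oxygens and no double bond. On the left-hand side of each reaction stands an enol ester: the acetyl carbon C8 is bonded to O1, O1 to C9, C9 is double-bonded to C5, and C2 is a ketone carbon carrying O6. On the right-hand side stands the isomeric enol ester, with C8 bonded to O6 and with O1 as the ketone oxygen on C9. The new bond is O6-C8, and O1-C8 is lost. C2-C5 rises to a double bond while C5-C9 drops to a single bond; C9-O1 rises to a double bond while O6-C2 drops to a single bond. On both sides and in both members the changed group is bonded directly to C2, so it stands on an atom whose bonds change, with C5 and O6 as the neighbouring reacting atoms. C9, O1 and C8 lie further off.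

Reactants and products keep the structures optimised at B3LYP-D3(BJ)/def2-SVP, at whichever level their energy is computed; a reaction energy is, for both members, the difference between the reactant and the product, each at its lowest located minimum, left-hand side subtracted from right-hand side; only the level changes; the reaction energies stay electronic and in the gas phase; lower means more negative or less positive, and a lower member is named only where the two differ by more than 1.0 kcal/mol.

The 3-furyl member has a reaction energy of 0.0 kcal/mol at B3LYP-D3(BJ)/def2-SVP, the 1,3-dioxolan-2-yl member one of -2.1 kcal/mol; the 1,3-dioxolan-2-yl member's reaction energy is the lower of the two, by 2.1 kcal/mol.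

At B3LYP-D3(BJ)/def2-TZVP the reaction energy of the 3-furyl member is -0.1 kcal/mol and that of the 1,3-dioxolan-2-yl member -1.7 kcal/mol, so that the 1,3-dioxolan-2-yl member lies 1.6 kcal/mol lower.

Run the 1,3-dioxolan-2-yl member's reaction forwards and the 3-furyl member's backwards, on paper: the energy of that exchange is the 1,3-dioxolan-2-yl member's reaction energy less the 3-furyl member's.

From B3LYP-D3(BJ)/def2-SVP to B3LYP-D3(BJ)/def2-TZVP, -0.1 kcal/mol is the shift of the 3-furyl member's reaction energy and +0.4 kcal/mol that of the 1,3-dioxolan-2-yl member's; that takes the difference from -2.1 kcal/mol to -1.6 kcal/mol: a change of 0.5 kcal/mol.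

Within the class (309 counted pairs from 233 reactions), the median sizes are 0.4 kcal/mol for the shift of a reaction energy and 0.2 kcal/mol for the change of a difference; in eight pairs out of ten the change stays at 1.0 kcal/mol or less; ranking is possible at B3LYP-D3(BJ)/def2-SVP for 83 pairs: at B3LYP-D3(BJ)/def2-TZVP the ranking comes out the same in 58, opposite in none, too close to call in 25; this pair is part of that count.

Looking ahead to the next pair of this class, the difference at B3LYP-D3(BJ)/def2-SVP serves as the estimate at B3LYP-D3(BJ)/def2-TZVP, to within 1.0 kcal/mol eight times out of ten; in 58 of the 83 ranked pairs the lower member stays the same; for a single reaction energy the median shift is 0.4 kcal/mol, two times the difference's 0.2 kcal/mol or more; agreement between the two settings is counted; the accuracy of either level is a separate matter.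

For this pair the rule is off by 0.5 kcal/mol, a miss within the 1.0 kcal/mol that covers eight pairs in ten; the 1,3-dioxolan-2-yl member stays the lower member, at B3LYP-D3(BJ)/def2-SVP and at B3LYP-D3(BJ)/def2-TZVP.

How often such an estimate holds was counted on some computed cases of the class; for further cases it may hold less often.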